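`[F:1][C:7][F:2].CC(C)(c1ccccc1F)[C:4]#[CH:8]>>CC(C)(c1ccccc1F)[C:4]1=[CH:8][C:7]1([F:1])[F:2]`

`[F:1][C:7][F:2].CC(C)(c1ccccc1)[C:4]#[CH:8]>>CC(C)(c1ccccc1)[C:4]1=[CH:8][C:7]1([F:1])[F:2]`

The pair shown is made of two reactions of a single class: each time, from left to right as drawn, an addition of a singlet carbene to an alkyne (a cyclopropene forms).

The 2-fluorophenyl member and the phenyl member share their reacting atoms. On the left-hand side of each stand two molecules: the carbene, whose centre C7 carries F1 and F2, and a terminal alkyne, in which the triple bond C8-C4 joins the hydrogen-bearing carbon C8 to C4. C4 is attached to a quaternary carbon that bears two methyl groups and an aryl ring. On the right-hand side of each stands one molecule. Its ring has three members. The right-hand side has two bonds that the left-hand side has not: C7-C8 and C7-C4. C8-C4, a triple bond on the left-hand side, is drawn as a double bond on the right-hand side. The drawing shows no bond gone outright between any two labelled atoms. The two members differ in one group, the aryl ring: the 2-fluorophenyl member has a fluorine atom where the phenyl member has a hydrogen atom, on a ring carbon adjacent to the one attached to the quaternary carbon. On each side this group sits on the quaternary carbon, next to C4, and is thus further off from the atoms whose bonds change: one carbon stands between the ring and C4, and three carbons stand between the fluorine atom and C4.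

The structures of reactants and products were optimised once, at B3LYP-D3(BJ)/def2-SVP, and their harmonic frequencies come from that level too; reaction energies are ranked with their signs, the more negative being the lower, and not ranked at 1.0 kcal/mol or less apart; right-hand side less left-hand side, taken between the separate, relaxed molecules of the two sides: that is either member's reaction energy; what is compared throughout is the reaction energy at B3LYP-D3(BJ)/def2-SVP in the gas phase; the conditions behind a free energy are an ideal gas at 1 atm for each molecule, and 298.15 K; both reactions join two molecules into one; the entropy lost with the free motion of two molecules enters only the free energy, with a plus sign. In electronic energy, -57.2 kcal/mol is computed as the reaction energy of the 2-fluorophenyl member, -58.6 kcal/mol as that of the phenyl member: a difference of 1.4 kcal/mol, and the phenyl member lies lower. The 2-fluorophenyl member has a reaction energy of -41.8 kcal/mol in free energy, the phenyl member one of -42.8 kcal/mol; the two differ by 1.0 kcal/mol: too close to call. Run the phenyl member's reaction forwards and the 2-fluorophenyl member's backwards, on paper: the energy of that exchange is the phenyl member's reaction energy less the 2-fluorophenyl member's. The 2-fluorophenyl member's reaction energy shifts by +15.4 kcal/mol between electronic energy and free energy; the phenyl member's shifts by +15.8 kcal/mol; with its sign, the difference is -1.4 kcal/mol before and -1.0 kcal/mol after the change, 0.4 kcal/mol apart. For this class the count runs over 249 pairs, which draw on 147 reactions: the median sizes are 15.8 kcal/mol for the shift of a reaction energy and 0.4 kcal/mol for the change of a difference; in eight pairs out of ten the change stays at 0.8 kcal/mol or less; a lower member is named in electronic energy in 101 pairs; in free energy that member stays lower in 63, gives way in none, and the call is too close in 38; the pairs counted for the class include this pair. If a further pair from the class is to be judged, carry the difference in electronic energy over unchanged; eight times out of ten the difference in free energy lies within 0.8 kcal/mol of that; the ranking is kept in 63 of 101 ranked pairs; for a single reaction energy the median shift is 15.8 kcal/mol: at least twice a difference's 0.4 kcal/mol; agreement between the two settings is counted; the accuracy of the harmonic treatment is a separate matter. For this pair the rule is off by 0.4 kcal/mol, a miss within the 0.8 kcal/mol that covers eight pairs in ten; in electronic energy the lower reaction energy belongs to the phenyl member; in free energy the call is too close.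

How often such an estimate holds was counted on some computed cases of the class; for further cases it may hold less often.

On the same geometries the more reliable ωB97M-V/def2-TZVP gives electronic reaction energies of -50.6 kcal/mol for the 2-fluorophenyl member and -51.0 kcal/mol for the phenyl member. By those values the two reaction energies are too close to rank.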